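`CC(N)C(N)[CH2:7][NH2:3]`

Before trusting any barrier, ask what has to happen to the atoms. C7-H7a breaks, C7-H7b breaks, and H7a-H7b forms: both hydrogens leave the same carbon and depart joined to each other. The whole step reads `CC(N)C(N)[CH2:7][NH2:3]>>CC(N)C(N)[C-:7]=[NH2+:3].[H][H]`. The reactant `CC(N)C(N)[CH2:7][NH2:3]` carries three amino groups on a four-carbon chain, and C7 is the terminal methylene carbon, bonded to N3. In the product `CC(N)C(N)[C-:7]=[NH2+:3]` that carbon has no hydrogen left and bears a formal negative charge, while N3 bears a formal positive one; C7-N3 rises to a double bond. The second product is `[H][H]`.

What does the saddle point look like? Of the four named atoms, three form a ring there, namely C7, H7a and H7b. The C7-N3 bond lies outside that ring.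

On which structures do the energies rest? The saddle point and the minima on both sides of it were optimised at B3LYP-D3(BJ)/def2-SVP in the gas phase. Every other level named below is a single point on those structures. The convention needs stating next: energies are given in electronic energy at B3LYP-D3(BJ)/def2-SVP in the gas phase, unless something else is named, and a barrier is counted from the minimum at the reactant end of the path.

The sceptic's real question is what a barrier for this step means when the level is changed. How much of the number belongs to the dispersion term alone? Here, at B3LYP-D3(BJ)/def2-SVP, in electronic energy, the D3(BJ) dispersion term moves the barrier, counted from the minimum at the reactant end of the path, by 0.9 kcal/mol, which counts as about the same.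

What does the next level in the series do to the same climb? In the calculation, set against B3LYP-D3(BJ)/def2-SVP, M06-2X/def2-TZVP//B3LYP-D3(BJ)/def2-SVP raises the barrier, counted from the minimum at the reactant end of the path, by 8.5 kcal/mol, both in electronic energy in the gas phase.

And the remaining level? For this saddle point, set against B3LYP-D3(BJ)/def2-SVP, ωB97M-V/def2-TZVP//B3LYP-D3(BJ)/def2-SVP raises the barrier, counted from the minimum at the reactant end of the path, by 6.5 kcal/mol, both in electronic energy in the gas phase.

With the shifts known, how high is the barrier itself at each level? Stated level by level, with the saddle point and the minima on both sides kept as optimised at B3LYP-D3(BJ)/def2-SVP, the barrier in electronic energy above the minimum at the reactant end of the path in the gas phase comes to 76.9 kcal/mol at B3LYP-D3(BJ)/def2-SVP, 77.8 kcal/mol at B3LYP/def2-SVP, 85.5 kcal/mol at M06-2X/def2-TZVP and 83.4 kcal/mol at ωB97M-V/def2-TZVP.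

One question is still open: where does the product end of the path lie relative to the reactant end? The same order of levels is kept. The geometry's own level yields a reaction energy in electronic energy between the minima at the two ends of the path at B3LYP-D3(BJ)/def2-SVP in the gas phase that comes to 57.8 kcal/mol. Leaving out the dispersion term, one finds a reaction energy in electronic energy between the minima at the two ends of the path at B3LYP/def2-SVP//B3LYP-D3(BJ)/def2-SVP in the gas phase that comes to 56.9 kcal/mol. The third single point has a reaction energy in electronic energy between the minima at the two ends of the path at M06-2X/def2-TZVP//B3LYP-D3(BJ)/def2-SVP in the gas phase that comes to 58.6 kcal/mol. The fourth entry is a reaction energy in electronic energy between the minima at the two ends of the path at ωB97M-V/def2-TZVP//B3LYP-D3(BJ)/def2-SVP in the gas phase that comes to 57.6 kcal/mol.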